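Look at what hangs on the reacting atoms in `CC(=O)[C:5]#[N+:4][N-:2]C.N#C[C:8]#[CH:9]>>CC(=O)[c:5]1[n:4][n:2](C)[c:8](C#N)[cH:9]1`. C5 carries an acetyl group, N2 carries a methyl group, C8 carries a cyano group, and C9 carries a single hydrogen. The step drawn here, read from left to right, is a 1,3-dipolar cycloaddition of a nitrile imine to an alkyne.

The partner `C[N-:2][N+:4]#[C:5]C(C)=O` offers a chain of three reacting atoms: C5, N4 and N2. C5 is joined to N4 by a triple bond, N4 bears the formal positive charge, and N2, singly bonded to N4, bears the formal negative charge. The two ends of this chain are different atoms with different groups: a carbon with the acetyl group at one end, a nitrogen with the methyl group at the other. The partner `[CH:9]#[C:8]C#N` offers the triple bond C9-C8, and its two ends differ as well: one carbon has the hydrogen, the other has the cyano group.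

Two bonds form, and the drawing fixes which atoms pair up. C5-C9 is a new bond between the acetyl-bearing carbon and the hydrogen-bearing carbon. N2-C8 is a new bond between the methyl-bearing nitrogen and the cyano-bearing carbon. The triple bonds C5-N4 and C9-C8 are each drawn as ring bonds on the right, and N4 stays attached to N2. At the saddle point the reacting atoms form a ring of five atoms.

The product `CC(=O)[c:5]1[cH:9][c:8](C#N)[n:2](C)[n:4]1` has a new five-membered pyrazole ring, closed through those two new bonds. In it C5 bears the acetyl group, N2 the methyl group, C8 the cyano group and C9 the hydrogen, N4 bears no substituent, and the formal charges are gone.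

Barriers from the complex of the two partners, in electronic energy, in the gas phase, on geometries optimised at B3LYP-D3(BJ)/def2-SVP. Counted from the separated molecules this step's barrier at B3LYP-D3(BJ)/def2-SVP is negative, -1.8 kcal/mol: the two first bind to a complex 8.7 kcal/mol below them, and the saddle point still lies below where they started; so the barriers here count from that complex. The depth of the complex is no sharp number here: in a double-zeta basis close partners borrow each other's basis functions, and that lowers both the complex and the transition state by a few kcal/mol against the separated molecules. The barrier of this step: 6.9 kcal/mol at B3LYP-D3(BJ)/def2-SVP; 7.5 kcal/mol at B3LYP-D3(BJ)/def2-TZVP; the move, +0.6 kcal/mol. In its class, 153 steps computed alike, the same change comes to +0.8 kcal/mol in the median and to between 0.0 kcal/mol and +1.3 kcal/mol in eight of ten: this step lies inside that span. For a next step of this class computed alike: add the class's median to the barrier at B3LYP-D3(BJ)/def2-SVP and allow for 0.8 kcal/mol: in eight of ten or more of these steps the sum lay that near the barrier at B3LYP-D3(BJ)/def2-TZVP. This step's own sum, 7.7 kcal/mol, misses its barrier at B3LYP-D3(BJ)/def2-TZVP by 0.2 kcal/mol: within the allowance; taken as it is, the barrier at B3LYP-D3(BJ)/def2-SVP misses that at B3LYP-D3(BJ)/def2-TZVP by 0.6 kcal/mol; this step is itself among the 153 steps counted.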